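The question is which bonds change in the step `C[C@]1([N+](=O)[O-])C[C@@H:6]2[N:5]=[N:3][C@@:7]1(C)[N:4]=[N:1]2>>C[C@]1([N+](=O)[O-])C[CH:6]=[N:5][N:3]=[C:7]1C.[N:1]#[N:4]` and how high its barrier is. C7 carries a methyl group and is bonded to a quaternary carbon, which bears a methyl group of its own and a nitro group. C6 carries one hydrogen and is bonded to a methylene carbon, and that methylene carbon is bonded to the quaternary carbon. C6 and C7 are thus the two bridgeheads of a bicyclic skeleton. Three bridges of two atoms each run between them: N5 and N3, doubly bonded to each other; N4 and N1, also doubly bonded to each other; and the pair of the methylene and quaternary carbons. Any two bridges and the two bridgeheads make a six-membered ring, and the skeleton has eight ring atoms in all. The only formal charges as drawn stand in the nitro group, on both sides of the arrow.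

The right side of the arrow shows what happens. N4 and N1 leave as `[N:1]#[N:4]`, and the rest of the skeleton remains as the monocycle `C[C:7]1=[N:3][N:5]=[CH:6]C[C@]1(C)[N+](=O)[O-]`. Two bonds break, C7-N4 and N1-C6, and no new bond forms between atoms that were apart. In the remaining ring, C7-N3 rises to a double bond, C6-N5 rises to a double bond, and N5-N3 drops to a single bond. The departing pair ends up triply bonded. C7 keeps its methyl group, C6 keeps its hydrogen, and the nitro group stays on the quaternary carbon. What remains to settle is the height of the path through the saddle point that joins these structures.

Each number in a solvent rests on single points at the gas-phase geometries, in electronic energy at B3LYP-D3(BJ)/def2-SVP, and is set against the gas phase; the barrier is counted from the minimum at the reactant end of the path; up to 0.5 kcal/mol counts as about the same. For this loss of nitrogen the calculation finds a barrier of 8.8 kcal/mol in the gas phase. With the conductor-like model, acetonitrile raises the barrier by 0.1 kcal/mol; toluene raises it by 0.1 kcal/mol: both count as about the same as in the gas phase. With SMD, acetonitrile raises the barrier by 0.4 kcal/mol; toluene raises it by 0.2 kcal/mol: both count as about the same as in the gas phase. Which of the two continuum models is used, the conductor-like one or SMD, moves the barrier by no more than 0.5 kcal/mol for either solvent. By charge is meant the IAO charge. The labelled atoms are the bridgehead carbons C6 and C7 and the four bridge nitrogens N1, N3, N4 and N5; at them C7-N4 and N1-C6 break, C7-N3 and C6-N5 rise to double bonds, N4-N1 rises to a triple bond, and N5-N3 drops to a single bond. The labelled atoms bear about as much charge, whatever its sign, at the transition state as at the reactant end of the path. Of every 100 steps computed alike whose labelled atoms bear about as much charge, signs aside, at the transition state, acetonitrile in the conductor-like model lowers the barrier in 48, leaves it about the same in 35 and raises it in 17: this step is one of the 35 with about the same barrier; in SMD acetonitrile leaves this step's barrier about the same.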